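`CC(C)[C@H]1[C@H]([N+](=O)[O-])[C@H:8]2[N:5]=[N:1][C@@H:2]1[CH:7]=[N:3]2>>CC(C)[C@H]1[C@H]([N+](=O)[O-])[CH:8]=[N:3][CH:7]=[CH:2]1.[N:1]#[N:5]`

`O=[N+]([O-])[C@@H]1[C@@H](C(F)(F)F)[C@@H:2]2[CH:7]=[N:3][C@H:8]1[N:5]=[N:1]2>>O=[N+]([O-])[C@@H]1[C@@H](C(F)(F)F)[CH:2]=[CH:7][N:3]=[CH:8]1.[N:1]#[N:5]`

One class holds both reactions shown: taken from left to right as drawn, either one is a retro-Diels-Alder loss of dinitrogen from the bridged adduct of an azine and an alkene or allene.

Single change between the two structures: an isopropyl group in the isopropyl member, a trifluoromethyl group in the trifluoromethyl member, on the same ring carbon. Left-hand side, for each member: one bridged bicyclic molecule. C2 and C8 are its bridgeheads, and three bridges of two atoms each join them. One bridge is N1 and N5, double-bonded to each other. One is C7 and N3, also double-bonded to each other. The third is a pair of saturated ring carbons: the one bonded to C8 carries the nitro group, and the one bonded to C2 carries the changed group. Right-hand side, for each member: two separate molecules, a six-membered ring with one ring nitrogen, and dinitrogen. N3 is that ring nitrogen; N1 and N5 are the two atoms of the dinitrogen. Bond changes, the same in both members: C2-N1 breaks and N5-C8 breaks. N1-N5 rises to a triple bond. C2-C7 rises to a double bond, C8-N3 rises to a double bond, and N3-C7 drops to a single bond. Where the changed group sits: on the left-hand side its carbon is bonded to C2, and on the right-hand side that carbon is still bonded to C2. In both members and on both sides, then, the group stands next to an atom whose bonds change, and its own carbon has none of the listed bonds.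

Neither the kind of energy nor the level changes: each number is an electronic reaction energy at B3LYP-D3(BJ)/def2-SVP; for both members the reaction energy is taken between the separate, relaxed molecules of the two sides, right-hand side less left-hand side; the structures of reactants and products were optimised once, in the gas phase, and both media use them; two reaction energies within 1.0 kcal/mol of each other are too close to call; otherwise the more negative one is named as the lower.

In the gas phase the isopropyl member shows a reaction energy of -30.7 kcal/mol, the trifluoromethyl member one of -32.5 kcal/mol: a difference of 1.8 kcal/mol, and the trifluoromethyl member lies lower.

The reaction energies in a conductor-like polarizable continuum model of toluene are -29.2 kcal/mol (the isopropyl member) and -31.1 kcal/mol (the trifluoromethyl member); the trifluoromethyl member's reaction energy is the lower of the two, by 1.9 kcal/mol.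

The difference, the trifluoromethyl member's reaction energy less the isopropyl member's, is itself a reaction energy: that of a formal exchange, the trifluoromethyl member's reaction run forwards and the isopropyl member's run backwards.

As the medium changes, the isopropyl member's reaction energy shifts by +1.5 kcal/mol, the trifluoromethyl member's by +1.4 kcal/mol; the difference between the two changes by 0.1 kcal/mol, from -1.8 kcal/mol to -1.9 kcal/mol.

From 385 reactions of this class 416 pairs were formed and counted: the median shift of a reaction energy is 1.3 kcal/mol in size, the median change of a difference 0.2 kcal/mol; eight in ten differences change by 0.4 kcal/mol or less; of 191 pairs with a lower member in the gas phase, that member is still the lower in the conductor-like model of toluene in 179, the other one in none, and the call is too close in 12; this pair is one of the pairs counted for the class.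

For one more pair from the class, take the difference in the conductor-like model of toluene to be its value in the gas phase: within 0.4 kcal/mol of that value eight times out of ten; of the 191 ranked pairs the ranking survives in 179; a difference changes by 0.2 kcal/mol in the median, a reaction energy on its own shifts by 1.3 kcal/mol: at least twice as much; whether the continuum model is right in itself, these counts do not say.

The rule, applied to this pair, misses by 0.1 kcal/mol, within the 0.4 kcal/mol allowed; and the trifluoromethyl member keeps the lower reaction energy from the gas phase to the conductor-like model of toluene.

How often such an estimate holds was counted on some computed cases of the class; for further cases it may hold less often.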